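Which bonds change, and between which labelled atoms, in the step `C/[N:6]=[C:5](\C)[O:7][C:1](=O)c1ccc([N+](=O)[O-])cc1>>C[N:6]([C:5](C)=[O:7])[C:1](=O)c1ccc([N+](=O)[O-])cc1`? The step drawn here, read from left to right, is a Mumm rearrangement.

In the reactant, C1 is a carbonyl carbon that bears a para-nitrophenyl group and is bonded through O7 to C5. C5 carries a methyl group, O7 and a double bond to N6, and N6 carries a methyl group of its own. The drawing places these two methyl groups on the same side of the C5-N6 double bond, with O7 opposite the methyl group on N6. N6 has no bond to C1 in this structure; the two atoms are linked through C5 and O7. In the product, N6 bears three carbon groups: its methyl group, the acetyl group made up of C5 and O7 with the methyl group on C5, and the para-nitrobenzoyl group built on C1. The molecule is an imide, with two carbonyl groups on one nitrogen. Between the two structures, the N6-C1 bond forms and the O7-C1 bond breaks. C5-O7 rises to a double bond and C5-N6 drops to a single bond.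

A barrier is counted from the reactant at its lowest located minimum; every barrier here is an electronic energy at B3LYP-D3(BJ)/def2-SVP; nothing was optimised in a solvent model: the gas-phase geometries are kept, and the energy in such a model is computed on them as they are. From a conductor-like polarizable continuum model of acetonitrile to the SMD (solvation model based on density) continuum model of acetonitrile this step's barrier goes from 17.8 kcal/mol to 17.4 kcal/mol, and the shift is -0.4 kcal/mol. Among the steps counted for the class, 155 in all, the median of the shifts is -0.5 kcal/mol, and -0.8 kcal/mol to -0.3 kcal/mol is the span of eight in ten; this step, itself counted, lies within that span. If a further step of this class is in question, the barrier in the conductor-like model of acetonitrile less 0.5 kcal/mol serves as the estimate of the one in the SMD model of acetonitrile, plus or minus 0.3 kcal/mol, the farthest that the span runs from its median; the margin takes up the spread of the shift: how near a continuum model comes to a real solvent is another matter; with 0.3 kcal/mol of margin on 0.5 kcal/mol, eight cases of ten share the sign of the shift, while its size runs from -0.8 kcal/mol to -0.3 kcal/mol. With this step's own numbers the rule reads 17.8 kcal/mol less 0.5 kcal/mol, or 17.3 kcal/mol; the calculation in the SMD model of acetonitrile gives 17.4 kcal/mol, and that leaves 0.1 kcal/mol, inside the margin; the barrier in the conductor-like model of acetonitrile, left as it is, lies 0.4 kcal/mol from the value computed in the SMD model of acetonitrile.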